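What happens in this step, and how far apart do two kinds of calculation put its barrier?

Read the groups off the drawing of the step, `C[c:6]1[n:8][n:4](-c2ccc(C#N)cc2)[c:9](=O)[o:1]1>>C[C:6]#[N+:8][N-:4]c1ccc(C#N)cc1.O=[C:9]=[O:1]`: C6 bears a methyl group, N4 bears a phenyl ring with a cyano group at the position opposite that nitrogen, and C9 bears a carbonyl oxygen outside the ring.

As drawn, from left to right, this step is a loss of carbon dioxide from a 1,3,4-oxadiazol-2(3H)-one to a nitrile imine.

Now take the reactant atom by atom. It is a five-membered ring, and its atoms run O1, C6, N8, N4, C9 and back to O1. C6 and N8 share a double bond, and a single bond joins the two ring nitrogens. C9 stands between N4 and O1, while C6 stands between O1 and N8. No ring atom carries a hydrogen, and the reactant as drawn has no formal charges.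

Two bonds break in this step: C6-O1 and N4-C9. These two ring bonds share no atom, and cutting both divides the ring into two fragments. One holds C9, O1 and the carbonyl oxygen. It leaves as carbon dioxide, `O=[C:9]=[O:1]`, where C9-O1 rises to a double bond and C9 bears two double bonds to oxygen. The other holds C6, N8 and N4 and is the open chain `C[C:6]#[N+:8][N-:4]c1ccc(C#N)cc1`. In it C6-N8 rises to a triple bond, N8 bears a formal positive charge and N4 bears a formal negative charge, with the methyl group still on C6 and the substituted phenyl ring still on N4.

Geometries from B3LYP-D3(BJ)/def2-SVP; on them electronic energies in the gas phase, barriers from the reactant at its lowest located minimum.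

Between B3LYP-D3(BJ)/def2-SVP and ωB97M-V/def2-TZVP this step's barrier moves by +5.7 kcal/mol: from 53.2 kcal/mol to 58.9 kcal/mol.

For that change the class's median is +5.6 kcal/mol over 54 steps computed alike; eight of ten lie between +5.1 kcal/mol and +6.7 kcal/mol; this step lies inside that span.

In eight of ten or more of these steps the class's median, added to the barrier at B3LYP-D3(BJ)/def2-SVP, gave the barrier at ωB97M-V/def2-TZVP to within 1.1 kcal/mol: on a next step of the class computed alike allow for that much.

This step's own sum, 58.8 kcal/mol, misses its barrier at ωB97M-V/def2-TZVP by 0.1 kcal/mol: within the allowance; without the median added the miss is 5.7 kcal/mol; this step is itself among the 54 steps counted.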